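Whoever forecasts this step from the drawing alone sees the atoms, their connections and the bonds that change, and has no number from any calculation: neither a distance nor an energy. The reaction as drawn is `CC(=O)OC[C@H]1[C@H](C)[C@H:5]2[C:2](=O)[O:4][C@@H:3]1[CH:8]=[CH:6]2>>O=[C:2]=[O:4].CC(=O)OC[C@H]1[C@H](C)[CH:5]=[CH:6][CH:8]=[CH:3]1`.

As drawn, from left to right, this step is a retro-Diels-Alder loss of carbon dioxide from the bicyclic adduct of a 2-pyrone and an alkene.

The structures can be read as follows. In the reactant, C3 and C5 are the two bridgehead carbons, and three bridges join them. One bridge is the double bond between C6 and C8. A second holds the carbonyl carbon C2 and the ring oxygen O4, with C2 attached to C5 and O4 attached to C3. The third consists of two saturated carbons, one bearing a methyl group next to C5 and the other bearing an acetoxymethyl group next to C3. Two bonds break, C5-C2 and C3-O4. C5-C6 and C8-C3 rise to double bonds, O4-C2 rises to a double bond, and C6-C8 drops to a single bond. The right-hand side shows carbon dioxide and a six-membered carbocycle with two conjugated double bonds.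

The forecaster reasoned that both bonds would break in one movement. It reasoned that the carbon-oxygen bond was polar and that the departing oxygen was already attached to a carbonyl. The forecaster expected that bond to be further broken at the transition state, with the stronger carbon-carbon bond trailing slightly. Both bonds should stretch well beyond their equilibrium lengths, and neither should be severed yet at that point. The forecaster judged that a very stable linear molecule and a conjugated diene would make the step exothermic. It reasoned that two sigma bonds would have to stretch before the new pi system paid back, and that this cost should appear as the barrier. The forecaster concluded that the transition state would sit roughly midway, and it called that position central.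

The geometry comes into view with the optimised saddle point, which has a single imaginary frequency of 482i cm-1. The carbon-carbon bond runs from C5-C2 at 1.53 Å at the reactant end of the path to C5-C2 at 1.77 Å at the transition state. The forecast of 2.12 Å for C5-C2 is 0.35 Å longer than the calculated value. The carbon-oxygen bond runs from C3-O4 at 1.45 Å at the reactant end of the path to C3-O4 at 2.23 Å at the transition state. The forecast of 2.25 Å for C3-O4 is 0.02 Å longer than the calculated value and counts as a hit. The motion across the saddle point involves both of these bonds: C5-C2 makes up 60% of the stretching of the two breaking bonds in the imaginary mode, and C3-O4 makes up 40% of the stretching of the two breaking bonds in the imaginary mode.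

Distances are one description of the structure, and the electronic description is a separate one. Charges are IAO charges and bond orders are Wiberg bond orders in the IAO basis, at B3LYP-D3(BJ)/def2-SVP. The two breaking bonds show a C5-C2 bond order of 0.61 at the transition state and a C3-O4 bond order of 0.25. Within the carbocycle the calculation has a C5-C6 bond order of 1.26, a C8-C3 bond order of 1.44 and a C6-C8 bond order of 1.44. The departing carbon dioxide unit carries an O4-C2 bond order of 1.50. Expressed as progress, C5-C2 stands at 36% of its change in bond order, and C3-O4 stands at 72% of its change in bond order. On average the two breaking bonds stand at 54% of their change in bond order. The blind forecast that the transition state would be central holds: the transition state is central.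

The energy of the step is the remaining question. Unless something else is named, an energy here is an electronic energy at B3LYP-D3(BJ)/def2-TZVP on geometries from B3LYP-D3(BJ)/def2-SVP in the gas phase, and a barrier is counted from the reactant at its lowest located minimum. For the step as a whole the calculation gives a reaction energy in electronic energy between the separate, relaxed molecules of the two sides at B3LYP-D3(BJ)/def2-TZVP//B3LYP-D3(BJ)/def2-SVP in the gas phase that comes to -8.7 kcal/mol. The optimised saddle point stands at a barrier of 30.0 kcal/mol in electronic energy above the reactant at its lowest located minimum at B3LYP-D3(BJ)/def2-TZVP//B3LYP-D3(BJ)/def2-SVP in the gas phase. The blind forecast of 33.0 kcal/mol for the barrier in electronic energy above the reactant at its lowest located minimum at B3LYP-D3(BJ)/def2-TZVP//B3LYP-D3(BJ)/def2-SVP in the gas phase lies 3.0 kcal/mol over the calculated value. With the geometries unchanged, a better level, ωB97M-V/def2-TZVP, gives this step a barrier of 40.0 kcal/mol and a reaction energy of -0.4 kcal/mol.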